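Nothing is taken on trust here. Which bonds form, and which break? `C/[C:14](=[N:10]\O)[C:11](=[O:5])[N:2](C)C>>C[C:14]([N:10](O)[N:2](C)C)=[C:11]=[O:5]` is the first reaction. One bond forms and one breaks. N2-N10 forms; N2-C11 breaks. Go through the atoms one at a time. The reactant `C/[C:14](=[N:10]\O)[C:11](=[O:5])[N:2](C)C` is an open chain. C14 carries a methyl group and is doubly bonded to N10, which bears a hydroxyl group: an oxime. Beside C14 stands the carbonyl carbon C11, doubly bonded to O5 and singly bonded to N2, the nitrogen of a dimethylamino group: a dimethylamide. The dimethylamino group lets go of C11 and arrives at N10, with C14 lying between the two. C14-N10 drops to a single bond, and C11-C14 rises to a double bond. The oxygen O5 is drawn doubly bonded to C11 on both sides of the arrow. In the product `C[C:14]([N:10](O)[N:2](C)C)=[C:11]=[O:5]` the atoms C14, C11 and O5 stand in a row joined by two double bonds, a ketene, which the reactant did not have. N10 now holds three single bonds: to C14, to its hydroxyl oxygen and to N2. The nitrogen-nitrogen link is new too, and the amide is gone. At the saddle point N2, C11, C14 and N10 form a ring of four atoms, and O5 stands outside it.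

`C[c:6]1[cH:8][o:1][c:13](N)[cH:3]1>>C[C:6]([CH:8]=[O:1])=[C:3]=[CH:13]N` is the second reaction. Here one bond forms and two break. C13-H3 forms; C3-H3 breaks and O1-C13 breaks. The reactant `C[c:6]1[cH:8][o:1][c:13](N)[cH:3]1` is a furan, a ring of five atoms: O1, C8, C6, C3 and C13. C13, beside the oxygen, bears an amino group. C6 bears a methyl group. C8 and C3 bear one hydrogen each, and the one on C3 is H3. H3 moves from C3 to its ring neighbour C13, C13 lets go of O1, and with that the ring is open. C8-O1 rises to a double bond, C6-C8 drops to a single bond, and C6-C3 rises to a double bond. The product `C[C:6]([CH:8]=[O:1])=[C:3]=[CH:13]N` is an open chain. C8 and O1 make an aldehyde group on C6. C6, C3 and C13 stand in a row joined by two double bonds, an allene. C13 keeps its amino group and carries the former H3, while C3 is left with its two carbon neighbours alone. At the saddle point the reacting atoms form a ring of six atoms, H3 among them.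

Read side by side, the drawings share some features. Each product has a carbon held by two double bonds in a row, a unit absent from either reactant. Each has a methyl group on one end of that unit, and each bears a nitrogen substituent on it. The differences are many. What travels in the first reaction is a dimethylamino group, going from carbon to nitrogen; what travels in the second is a single hydrogen atom, going from carbon to carbon. The first reaction is open-chain on both sides of the arrow; the second opens a ring. The first ends in a ketene and a nitrogen-nitrogen bond, the second in an allene and an aldehyde. On the matter of what travels, in the second reaction a hydrogen is among the atoms whose bonds form or break, in the first reaction none is; both start from one molecule and end as one.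

Each barrier is counted from the minimum at the reactant end of the path; all stand at ωB97M-V/def2-TZVP on geometries from B3LYP-D3(BJ)/def2-SVP in the gas phase. A frequency calculation at B3LYP-D3(BJ)/def2-SVP gives the zero-point and thermal terms; the temperature is 298.15 K. From electronic energy to free energy, the first reaction's barrier in kcal/mol reads 69.9 (electronic energy), 68.1 (zero-point energy added), 67.7 (enthalpy), 69.2 (free energy, harmonic, 1 atm), 68.7 (free energy, low modes after Grimme, 1 M). The second reaction's barrier in kcal/mol: electronic energy 70.5; with zero-point energy 67.8; enthalpy 67.7; free energy (harmonic, 1 atm) 68.0; free energy (low modes after Grimme, 1 M) 68.0. From 1 atm to 1 M neither free-energy barrier moves: in each reaction one species becomes one saddle point. Apart from the standard state, the last step moves the first reaction's barrier by -0.5 and the second's by 0.0 kcal/mol: the low modes' treatment after Grimme.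

For the amide that passes its dimethylamino group to the oxime nitrogen and the furan that opens, in electronic energy and in free energy (low modes after Grimme, 1 M) alike the two barriers lie within 1.0 kcal/mol of each other. The dimethylamino shift can be set against its own kind: among the 2,894 reactions from one molecule with no hydrogen among the atoms whose bonds form or break, whose changing bonds close a ring of four, the zero-point step has a median of -1.9 and its first and last tenth at -3.3 and -0.8 kcal/mol: the first reaction's, -1.8 kcal/mol, lies between these two tenths. Likewise for the hydrogen that walks from one ring carbon to its neighbour: the second reaction's zero-point step, -2.7 kcal/mol, lies at the last tenth of the 830 reactions from one molecule, where a hydrogen goes from carbon to carbon: median -3.7, first and last tenth -5.2 and -2.7 kcal/mol. Put the group shift and the hydrogen shift side by side, and adding zero-point energy moves the second reaction's barrier by -2.7 and the first reaction's by -1.8 kcal/mol: the second reaction's step is the lower by 0.9 kcal/mol. Counted off the drawings, the oxime amide has ten bonds to hydrogen and the aminofuran seven, and above 2,500 cm-1 the first reaction has ten modes in the reactant and ten at the saddle point, the second seven and six; in both the first count equals the number of bonds to hydrogen atoms. With C3-H3 the bond that breaks and C13-H3 the bond that forms in the furan, of the two zero-point steps the modes above 2,500 cm-1 give -0.3 in the first reaction and -4.7 kcal/mol in the second, 4.4 kcal/mol apart, the lower in the second reaction; all other modes together give -1.5 in the first and +2.0 kcal/mol in the second. One member of the pair has a hydrogen on the move and the other keeps every hydrogen at rest, and as in 79 of 100 pairs of this kind, the reaction with a hydrogen among the atoms whose bonds form or break has the lower zero-point step. The modes above 2,500 cm-1 are the stretches of the bonds to hydrogen; in the second reaction the hydrogen whose bond breaks has no such stretch at the saddle point, and that stretch's zero-point energy comes off the barrier.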